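`C/[CH:9]=[C:2](\O)[CH:6](C)[C:8](N)=O`

In the drawing, the groups at the reacting atoms are these: a hydroxyl group on C2, a methyl group and a hydrogen on the alkene carbon C9, and a methyl group, a hydrogen and the amide carbon C8 on the saturated carbon C6, in `C/[CH:9]=[C:2](\O)[CH:6](C)[C:8](N)=O>>C[CH:9]([C:8](N)=O)/[C:2](O)=[CH:6]\C`. The steps classed with this one are steps that start from one molecule, taken from two public data sets and computed anew; they share one pattern of bonds with it: a carbon-carbon bond forms, a carbon-carbon bond breaks, a carbon-carbon single bond becomes a double bond and a carbon-carbon double bond becomes a single bond. The class takes in which changing bonds share an atom and leaves out all else in a structure; in size the members go up to 10 non-hydrogen atoms.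

The reactant is an enol: a chain of five carbons with its double bond between C9 and C2, and a primary amide attached through C8 to C6, the carbon next to the enol unit. C8 carries the carbonyl oxygen and the amino group. C6 and C9 are both bonded to C2 and have no bond to each other, so the three carbons make an open unit with C2 in the middle. C6-C8 breaks and C8-C9 forms, which carries the amide carbon from one end of that unit to the other. C6-C2 rises to a double bond and C2-C9 drops to a single bond. At the saddle point the reacting atoms C2, C6, C8 and C9 form a ring of four atoms. The product is a new enol: C9 is now a saturated carbon bearing the amide carbon, a methyl group and a hydrogen, and C6 is now an alkene carbon bearing a methyl group and a hydrogen.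

In this class one molecule passes through the saddle point; its barriers here are measured from the minimum at the reactant end of the path, at B3LYP-D3(BJ)/def2-SVP, on that level's own geometries and harmonic frequencies, the gas ideal at 1 atm, 298.15 K. To reach a free energy of activation the electronic barrier is corrected for zero-point energy, for thermal enthalpy and, through minus the temperature times its change, for entropy. This step's barrier is 73.5 kcal/mol in electronic energy and 73.0 kcal/mol in free energy: a correction of -0.5 kcal/mol. In the 812 steps counted for this class the median correction is -2.1 kcal/mol, four in five from -3.8 kcal/mol to -0.1 kcal/mol; this step's correction lies inside that range. On a further step of the class take 2.1 kcal/mol off the electronic barrier and keep a margin of 2.0 kcal/mol: that held in at least four of five counted steps. The rule's answer for this step is 71.4 kcal/mol, the calculated barrier 73.0 kcal/mol; they part by 1.6 kcal/mol: inside the margin.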